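In the step `C[C:4](=O)[CH:2](C)C.NO[CH:5]=[CH2:1]>>C[C:4](=O)[CH2:1][CH:5](ON)[CH:2](C)C`, a carbonyl oxygen and a methyl group sit on C4, two methyl groups and a hydrogen sit on C2, an aminooxy group and a hydrogen sit on C5, and two hydrogens sit on C1. Its class: steps of two public data sets, computed anew, in which bonds between the same elements form, break and change their order in the same pattern. One molecule is methyl isopropyl ketone: its carbonyl carbon C4 is joined by a single bond to C2, the central carbon of the isopropyl group. The other molecule is a hydroxylamine whose oxygen bears a vinyl group: an amino group is bonded to that oxygen, the oxygen is bonded to C5, and C5 is joined by a double bond to the terminal methylene carbon C1. The ketone is cut at C2-C4, which breaks. Two bonds form, one on each end of the vinyl group: C2-C5 joins the isopropyl carbon to the oxygen-bearing end, and C4-C1 joins the carbonyl carbon to the methylene end. C5-C1 drops to a single bond. At the saddle point the reacting atoms C2, C4, C1 and C5 form a ring of four atoms. The two vinyl carbons of the product stand between the acetyl group and the isopropyl group: C1 is now a methylene carbon bonded to C4 and C5, and C5 bears the aminooxy group, its hydrogen, C1 and C2. The two molecules combine into this one product, with every atom kept.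
Electronic energies in the gas phase, barriers from the separated molecules; both levels on geometries from B3LYP-D3(BJ)/def2-SVP. From B3LYP/def2-SVP to B3LYP-D3(BJ)/def2-SVP this step's barrier goes from 73.2 kcal/mol to 64.7 kcal/mol: by -8.5 kcal/mol. Among the 189 steps of its class computed alike the median move is -7.1 kcal/mol; between -8.6 kcal/mol and -5.6 kcal/mol lie eight of ten: this step lies inside that span. The barrier at B3LYP/def2-SVP with the class's median added came within 1.5 kcal/mol of the barrier at B3LYP-D3(BJ)/def2-SVP in eight of ten or more of these steps: allow for as much on a next step of the class. For this step too the sum came within the allowance: 66.1 kcal/mol, 1.4 kcal/mol from its barrier at B3LYP-D3(BJ)/def2-SVP; taken as it is, the barrier at B3LYP/def2-SVP misses that at B3LYP-D3(BJ)/def2-SVP by 8.5 kcal/mol; this step is itself among the 189 steps counted.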